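In the azide `N#CC[N:2]=[N+:3]=[N-:4]` the cyanomethyl group sits on N2, N3 stands in the middle of the chain, and N4 is the bare terminal nitrogen. In the alkene `C/[CH:9]=[CH:1]/OC` a methoxy group sits on C1 and a methyl group on C9, and the double bond joins these two carbons. The two ends of the azide differ, and so do the two ends of the double bond.

Which end meets which? Two orientations exist, and each closes a ring of five atoms. On the path named methoxy-bearing carbon at substituted nitrogen, N2-C1 and N4-C9 form: `N#CC[N:2]=[N+:3]=[N-:4].CO/[CH:1]=[CH:9]/C>>CO[C@H:1]1[N:2](CC#N)[N:3]=[N:4][C@@H:9]1C`. On the path named methoxy-bearing carbon at terminal nitrogen, N2-C9 and N4-C1 form: `N#CC[N:2]=[N+:3]=[N-:4].CO/[CH:1]=[CH:9]/C>>CO[C@H:1]1[N:4]=[N:3][N:2](CC#N)[C@@H:9]1C`. In both orientations C1-C9 and N2-N3 drop to single bonds.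

What might the structures alone lead one to think? The forecaster reasoned that the cyano group would make the azide a better electron acceptor. It thought that the methoxy group would push electron density through the double bond onto C9. It argued that the alkene would donate into the empty orbital of the azide, and that this orbital would carry its weight mostly on N4. The forecaster expected that C9 would pair with N4 and that C1 would pair with N2. Positive character would then build on C1, where the methoxy oxygen could help to hold it. The forecaster reasoned that the other orientation would leave that charge on the methyl-bearing C9 without help from the methoxy group. The forecaster expected that the path with the methoxy-bearing carbon at substituted nitrogen would have the lower barrier. It guessed a size for the gap as well.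

Energies are given in electronic energy at ωB97M-V/def2-TZVP//B3LYP-D3(BJ)/def2-SVP in the gas phase, unless something else is named, and a barrier is counted from the separated molecules. The blind forecast that the methoxy-bearing carbon at substituted nitrogen path would have the lower barrier holds: the barrier in electronic energy above the separated molecules at ωB97M-V/def2-TZVP//B3LYP-D3(BJ)/def2-SVP in the gas phase on the methoxy-bearing carbon at substituted nitrogen path, 17.4 kcal/mol, is lower than that on the methoxy-bearing carbon at terminal nitrogen path, 21.8 kcal/mol. On the size of the separation, the blind forecast of 4.0 kcal/mol for the gap by which the methoxy-bearing carbon at substituted nitrogen path would lie below the other, both barriers taken in electronic energy above the separated molecules at ωB97M-V/def2-TZVP//B3LYP-D3(BJ)/def2-SVP in the gas phase, came out 0.4 kcal/mol too small, which counts as a hit.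

What do the two saddle points look like? Take the one where C1 meets N2 and C9 meets N4. N4-C9 at the transition state of the methoxy-bearing carbon at substituted nitrogen path, 2.09 Å, is shorter than N2-C1, 2.30 Å. At the saddle point of the other orientation, N2-C9 at the transition state of the methoxy-bearing carbon at terminal nitrogen path, 2.17 Å, and N4-C1, 2.19 Å, are about the same.

Which of the two paths does the calculation favour? The methoxy-bearing carbon at substituted nitrogen path is favoured over the methoxy-bearing carbon at terminal nitrogen path, of the paths computed, and the barrier in electronic energy above the separated molecules at ωB97M-V/def2-TZVP//B3LYP-D3(BJ)/def2-SVP in the gas phase of the methoxy-bearing carbon at substituted nitrogen path lies 4.4 kcal/mol below that of the methoxy-bearing carbon at terminal nitrogen path.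

How far have the forming bonds come at each saddle point? Bond orders are Wiberg bond orders in the IAO basis, at B3LYP-D3(BJ)/def2-SVP. Counted in that way, the mean share of their change in bond order that the two forming bonds have made at the transition state of the methoxy-bearing carbon at terminal nitrogen path, 33%, and that at the transition state of the methoxy-bearing carbon at substituted nitrogen path, 32%, are about the same. The transition state is early in both paths.

How evenly are the two new bonds shared out within each saddle point? The synchronicity at the transition state of the methoxy-bearing carbon at terminal nitrogen path, 0.97, is larger than that at the transition state of the methoxy-bearing carbon at substituted nitrogen path, 0.75, and at the transition state of the methoxy-bearing carbon at substituted nitrogen path, N2-C1 is less advanced than N4-C9.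

What of the two ring products? The reaction energy in electronic energy between the separate, relaxed molecules of the two sides at ωB97M-V/def2-TZVP//B3LYP-D3(BJ)/def2-SVP in the gas phase on the methoxy-bearing carbon at terminal nitrogen path, -34.1 kcal/mol, is higher than that on the methoxy-bearing carbon at substituted nitrogen path, -35.7 kcal/mol.

A second pair of barriers completes the comparison. The barrier in electronic energy above the separated molecules at B3LYP-D3(BJ)/def2-SVP in the gas phase on the methoxy-bearing carbon at terminal nitrogen path, 14.8 kcal/mol, is higher than that on the methoxy-bearing carbon at substituted nitrogen path, 10.3 kcal/mol.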